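Student: How high is the barrier of this step, and how can one saddle point carry several numbers?

Tutor: Take the drawing first: `CN1C[C@H](c2ccccc2)n2nc(C(=O)NCc3ccc(F)cc3)[c:9](c2C1=O)[O-:6].[CH3:3][Cl:8]>>c1(ccc(F)cc1)CNC(=O)c1[c:9]([O:6][CH3:3])c2n(n1)[C@H](CN(C2=O)C)c1ccccc1.[Cl-:8]`. On the left, O6 carries the negative charge and sits on C9, a ring carbon flanked by two other ring carbons: one bears the amide group with its fluorobenzyl arm, the other bears the ring carbonyl group. In the other molecule, C3 carries three hydrogens and Cl8. On the right, O6-C3 is a new bond, C3-Cl8 is lost, and chloride stands apart.

The drawing shows a substitution of halide by an aryloxide.

What is open can be put as questions. How high does the energy stand at the transition state between these two sides? Which kind of energy is quoted, and from where is it counted?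

For a first number, barriers start from the separate molecules, in gas-phase electronic energy, unless said otherwise. Both geometries and energies rest on the neural network potential OrbMol v2. Here this step has an 11.1 kcal/mol barrier in electronic energy above the separate molecules. A single starting conformer stands behind the barrier.

Now the kind of energy. The treatment of low modes after Grimme gives each vibration an entropy between that of a harmonic oscillator and that of a free rotor, closer to the rotor the softer the vibration, while zero-point energy and enthalpy stay harmonic. The barrier from the separated molecules goes up by 12.2 kcal/mol once free energy (Grimme's treatment of low modes, 298 K, 1 atm) takes the place of electronic energy. On that scale the step has a 23.3 kcal/mol barrier in free energy above the separated molecules.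

And from where is the barrier counted: from the two molecules apart, or from the two bound as a pair? Counting from the partners' complex instead of the separate molecules puts 10.6 kcal/mol on the electronic barrier. The second count gives the step a 21.7 kcal/mol barrier in electronic energy above the complex of the two partners. In free energy, the step then has a 22.4 kcal/mol barrier in free energy above the complex of both partners. The potential imitates ωB97M-V with def2-TZVPD.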